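Read the step as drawn, `C(/C(F)(F)F)=C/C1OC[C@@H]2[C@@H](C(N2C=1[C@@]([NH2+:6]CCC)([O-:4])OC)=O)NC([C@H](N)c1ccc(cc1)O)=O.[c:1]1(cccc[nH:5]1)=[O:10]>>FC(/C=C\C1=C(N2C(=O)[C@H]([C@H]2CO1)NC([C@H](N)c1ccc(cc1)O)=O)[C@](OC)([OH:4])[NH:6]CCC)(F)F.c1c[n:5][c:1](cc1)[OH:10]`, and list what has to change: O4-H5 and H6-O10 form, N6-H6 and N5-H5 break. In kind, the step is a proton relay through 2-pyridone that turns a zwitterionic tetrahedral adduct into the neutral one. What stands on the reacting atoms? N6 carries the positive charge, a propyl chain, H6 and a second hydrogen. O4 carries the negative charge. N6 and O4 are bonded to one tetrahedral carbon, which also bears a methoxy group and a carbon of the fused ring system. What about the rest of the substrate, with its trifluoromethyl group, amide, amine and phenol? The drawing changes no bond there.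

Now the pyridone. N5 holds H5, and C1 holds O10. In the reactants H5 is bonded to N5 and H6 to N6; in the products the former H5 is bonded to O4 and the former H6 to O10. O10-C1 is drawn double in the pyridone and drops to a single bond in the product. So two hydrogens change partners, and you have two questions. Where does H5 stand at the saddle point? Where does H6 stand?

For the two bonds that break, the optimised structure has N5-H5 of length 1.05 Å at the start of the path and N6-H6 at 1.04 Å in the path's first minimum. Now look at the saddle point: N5-H5 in the transition structure, 1.36 Å, is longer than N6-H6, 1.10 Å. And the two bonds that form? Here, O4-H5 in the transition state, 1.14 Å, is shorter than H6-O10, 1.49 Å. For comparison, the computation finds O4-H5 at 0.99 Å in the path's last minimum and H6-O10 at 1.00 Å at the path's product end.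

Lengths are one measure, and bond orders are another: GFN2-xTB supplied the bond orders, of Wiberg's kind. What do they say about H5? The saddle point has an N5-H5 bond order of 0.35 at the transition state beside an O4-H5 bond order of 0.51. And H6? You find an N6-H6 bond order of 0.69 beside an H6-O10 bond order of 0.19. What of the carbon-oxygen bond of the pyridone? The calculation assigns an O10-C1 bond order of 1.39.

Now for the energies. OrbMol v2 (a neural network potential) gave the coordinates and energies. Note that the scale is gas-phase electronic energy, from the minimum on the reactant side, save where noted; at the reactant end the molecules lie together as one complex. How high is the climb? This step has a barrier of 4.4 kcal/mol. And how do the products compare with the reactants? The calculation arrives at a reaction energy that comes to -3.0 kcal/mol from start to end of the path, where the products lie together as one complex. The path began from one starting conformer. The potential imitates ωB97M-V in def2-TZVPD. The energy of the saddle point was lowered by three tenths of a kcal/mol, to match DFT on similar steps.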